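In `CC(C)/[CH:1]=[S+:5]/[O-:9].COC[CH:7]=[CH2:3]>>COC[C@@H:7]1[C@H:1](C(C)C)[S:5][O:9][CH2:3]1`, C1 carries an isopropyl group and one hydrogen and is double-bonded to S5, which bears O9; on the other molecule, C7 carries the methoxymethyl group, while C3 is a bare methylene end. The step drawn here, read from left to right, is a 1,3-dipolar cycloaddition of a sulfine (a thiocarbonyl oxide) to an alkene. This sulfine has two forms, and this step starts from the one with the larger group on carbon across from the oxygen; its barrier and reaction energy count from that form alone.

Of the two molecules, partner A is `CC(C)/[CH:1]=[S+:5]/[O-:9]`, which bears C1, S5 and O9, and partner B is `[CH2:3]=[CH:7]COC`, which bears C3 and C7. The new bonds are C1-C7 and O9-C3, and a ring of five atoms closes through C1, S5, O9, C3 and C7. C1-S5 and C7-C3 each drop to a single bond. Several questions remain open at this stage. How long are the two new bonds at the transition state, and does one of them run ahead of the other? Where does that point lie between the two ends of the path? Which partner gives electrons, and what does it cost to bend each one into shape?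

The transition state examined here is endo, the reference group being the methoxymethyl group. The optimised saddle point has C1-C7 at 2.25 Å and O9-C3 at 2.14 Å at the transition state, and it is characterised by a single imaginary frequency of 426i cm-1. For the comparison of progress, the bond orders are of Wiberg's kind, in the IAO basis and the charges are IAO charges, at B3LYP-D3(BJ)/def2-SVP. On this measure, the bond order of C1-C7 at the transition state, 0.37, and that of O9-C3, 0.34, are about the same, and C1-C7 and O9-C3 are about equally far along at the transition state. For the two bonds drawn double on the left, the same structure has a C1-S5 bond order of 1.31 at the transition state and a C7-C3 bond order of 1.53. Followed over the whole reaction coordinate, along the path C1-C7 and O9-C3 change together, and the path has a single stage. On average the two forming bonds stand at 36% of their change in bond order at the transition state, and this is an early transition state.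

Which partner gives electrons? In the calculation, partner B has given up 0.09 e of charge at the transition state.

How high is the climb to this point? For what comes next, unless something else is named, an energy here is an electronic energy at M06-2X/def2-TZVP on geometries from B3LYP-D3(BJ)/def2-SVP in the gas phase and a barrier is counted from the separated molecules. The calculation gives a barrier that comes to 20.6 kcal/mol in electronic energy above the separated molecules at M06-2X/def2-TZVP//B3LYP-D3(BJ)/def2-SVP in the gas phase.

What, then, does the bending of each partner cost? Here, the electronic distortion energy of partner A at B3LYP-D3(BJ)/def2-SVP in the gas phase, 14.8 kcal/mol, is larger than that of partner B, 9.5 kcal/mol. Set against that cost stands an electronic interaction energy of -15.8 kcal/mol between the two distorted partners at the transition state at B3LYP-D3(BJ)/def2-SVP in the gas phase.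

Where does the step end? Computed between its two sides, it comes out with a reaction energy of -37.0 kcal/mol in electronic energy between the separate, relaxed molecules of the two sides at M06-2X/def2-TZVP//B3LYP-D3(BJ)/def2-SVP in the gas phase.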